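In the six-membered ring of `[cH:8]1[cH:11][n:2][n:1][cH:3][n:7]1`, C3 carries a hydrogen and stands between N1 and N7, while C11 carries a hydrogen and stands between N2 and C8. In `CO/[CH:5]=[CH:6]/C=O`, C5 bears the methoxy group and C6 bears the aldehyde group, and the two carbons are joined by a double bond. The step as drawn is `[cH:8]1[cH:11][n:2][n:1][cH:3][n:7]1.CO/[CH:5]=[CH:6]/C=O>>CO[C@H:5]1[C@@H:3]2[N:1]=[N:2][C@@H:11]([CH:8]=[N:7]2)[C@@H:6]1C=O`. The step drawn here, read from left to right, is a Diels-Alder reaction of an azine with an alkene or allene.

Two bonds form, C11-C6 and C3-C5. In the drawn product, C3 and C11 are the bridgeheads, linked by three bridges: N1 and N2, N7 and C8, and C5 and C6. N2-N1 and C8-N7 rise to double bonds, and C6-C5 drops to a single bond.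

The forecaster reasoned that the ring nitrogens would make the ring a good acceptor and that the methoxy group would make the alkene a donor. It expected the aldehyde group on C6 to weaken that donor character and to raise the barrier somewhat. The two new bonds were expected to form in a single stage through one transition state. Density should flow from the alkene into the ring, leaving positive character on the alkene. The forecaster reasoned that the methoxy oxygen could stabilise that character only at C5. C6 should then be the nucleophilic end and C11-C6 should lead, with C3-C5 lagging in the same stage. The forecaster judged that C3 between two nitrogens should partly counteract this. The forecaster argued that the ring must lose its delocalization with both bonds partly made, so the transition state should sit near the middle of the path.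

Two conventions apply from here on. Unless something else is named, an energy here is an electronic energy at B3LYP-D3(BJ)/def2-SVP in the gas phase and a barrier is counted from the complex of the two partners. Also, the bond orders are of Wiberg's kind, in the IAO basis.

Take C11-C6 and C3-C5 on the climb: 25% into the stretch of the path in which the bonds change, the electronic energy at B3LYP-D3(BJ)/def2-SVP in the gas phase stands at 23.3 kcal/mol above the complex of the two partners; C11-C6 is 2.35 Å long (bond order 0.14), C3-C5 is 2.42 Å long (0.12).

Where does the transition state lie? The transition state lies at 57% of the stretch of the path in which the bonds change. As to its position, the blind forecast that the transition state would be central holds: early or late is judged here by the bond orders: on average the two forming bonds have come 48% of their way at the transition state (early under 40%, late over 60%), which makes it central; the place on the way, in per cent of the stretch, is a second measure.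

For the climb to the transition state, the calculation gives a 34.7 kcal/mol barrier at ωB97M-V/def2-TZVP//B3LYP-D3(BJ)/def2-SVP in the gas phase, in electronic energy, above the complex of the two partners. Beside it stands a 33.0 kcal/mol barrier at B3LYP-D3(BJ)/def2-SVP in the gas phase, in electronic energy, above the complex of the two partners. The blind forecast of 24.0 kcal/mol for the barrier in electronic energy above the complex of the two partners at B3LYP-D3(BJ)/def2-SVP in the gas phase proved 9.0 kcal/mol too low.

Do C11-C6 and C3-C5 change together or one after the other? C11-C6 reaches half of its change at 55% of the stretch of the path in which the bonds change, and C3-C5 reaches half of its change at 62% of that stretch. Concerning the sequence, the blind forecast that C11-C6 would change before C3-C5 along the path has the numbers leaning its way: they put C11-C6 ahead, though not by enough on every measure for a firm call. The forecast that the path would run in one stage holds: the path has a single stage.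

Now look at C11-C6 and C3-C5: 100% into the stretch of the path in which the bonds change, the electronic energy at B3LYP-D3(BJ)/def2-SVP in the gas phase stands at 12.6 kcal/mol above the complex of the two partners; C11-C6 is 1.63 Å long (bond order 0.89), C3-C5 is 1.68 Å long (0.85). At 100% of that stretch the path is not yet at its end: the energy there lies 4.1 kcal/mol above the minimum at the product end of the path. The step has a reaction energy of 8.5 kcal/mol at B3LYP-D3(BJ)/def2-SVP in the gas phase, in electronic energy, between the minima at the two ends of the path. B3LYP-D3(BJ)/def2-SVP puts this step's reaction energy too high: on the same geometries ωB97M-V/def2-TZVP gives +1.9 kcal/mol.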